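`CO[C@@H:2]1[CH2:4][C:9](C(F)(F)F)=[N:7]1>>CO/[CH:2]=[N:7]\[C:9](C(F)(F)F)=[CH2:4]`

`N#C[C@H:2]1[CH2:4][C:9](C(F)(F)F)=[N:7]1>>N#C/[CH:2]=[N:7]\[C:9](C(F)(F)F)=[CH2:4]`

The two reactions shown share their class: either one, taken from left to right as drawn, is a four-electron ring opening of a 1-azetine.

The same four atoms carry the change in both the methoxy member and the cyano member: C2, C4, C9 and N7. On the left-hand side of each reaction they make up a four-membered ring, with C2 joined to N7 and to the methylene carbon C4, C4 joined to C9, and C9 doubly bonded to N7. A trifluoromethyl group hangs on C9. On the right-hand side the ring is gone and an open chain stands in its place: C2 at one end, then N7, then C9, with C4 as a methylene end on C9. C4-C2 is the one bond that breaks, and no new pair of atoms is joined. C4-C9 rises to a double bond, N7-C2 rises to a double bond, and C9-N7 drops to a single bond. The one group that changes is the group on C2: a methoxy group, bonded through its oxygen, in the methoxy member, and a cyano group, bonded through its carbon, in the cyano member. On both sides that group stands directly on C2, an atom whose bonds change: a ring atom on the left-hand side, the chain end on the right-hand side.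

The level B3LYP-D3(BJ)/def2-SVP and the gas phase are common to the four reaction energies; a reaction energy is, for both members, the difference between the reactant and the product, each at its lowest located minimum, left-hand side subtracted from right-hand side; lower means further towards the negative; at 1.0 kcal/mol or less apart, two reaction energies are too close to call; the same structures, optimised at B3LYP-D3(BJ)/def2-SVP, are used for both kinds of energy, and the harmonic frequencies come from that level; in the free energies the temperature is 298.15 K and each molecule is an ideal gas at 1 atm.

Taken in electronic energy, the reaction energy is -15.2 kcal/mol in the methoxy member's case and -7.4 kcal/mol in the cyano member's; the two differ by 7.8 kcal/mol, with the methoxy member the lower.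

For the reaction energy in free energy the calculation returns -15.3 kcal/mol for the methoxy member and -8.5 kcal/mol for the cyano member: a difference of 6.8 kcal/mol, and the methoxy member lies lower.

Run the cyano member's reaction forwards and the methoxy member's backwards, on paper: the energy of that exchange is the cyano member's reaction energy less the methoxy member's.

The methoxy member's reaction energy shifts by -0.1 kcal/mol between electronic energy and free energy; the cyano member's shifts by -1.1 kcal/mol; with its sign, the difference is +7.8 kcal/mol before and +6.8 kcal/mol after the change, 1.0 kcal/mol apart.

For this class the count runs over 313 pairs, which draw on 264 reactions: one reaction energy shifts by 1.5 kcal/mol and a pair's difference by 0.4 kcal/mol (median sizes); in eight pairs out of ten the difference changes by 1.0 kcal/mol at most; ranking is possible in electronic energy for 232 pairs: in free energy the ranking comes out the same in 198, opposite in none, too close to call in 34; this pair was itself counted.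

Looking ahead to the next pair of this class, no correction is applied: the difference in electronic energy is taken over in free energy, and eight times out of ten that misses by 1.0 kcal/mol or less; of the 232 ranked pairs the ranking survives in 198; for a single reaction energy the median shift is 1.5 kcal/mol, two times the difference's 0.4 kcal/mol or more; the 1.0 kcal/mol reflects how the differences scatter, not how accurate the harmonic treatment is.

Carried over unchanged, this pair's difference would be off by 1.0 kcal/mol, within the 1.0 kcal/mol allowed; and the methoxy member keeps the lower reaction energy from electronic energy to free energy.

How often such an estimate holds was counted on some computed cases of the class; for further cases it may hold less often.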